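Student: How high is the barrier of this step, and what does its transition state look like?

Tutor: Let us begin with what the forecaster could see, and what not. It saw the structures, the bonds that change, the level and the medium. It saw no number from the calculation. The step as drawn is `CCC(=O)c1cc[c:2](-[c:5]2[n:3][o:8][c:1](=O)[o:4]2)s1>>CCC(=O)c1cc[c:2]([N:3]=[C:5]=[O:4])s1.O=[C:1]=[O:8]`.

The step drawn here, read from left to right, is a loss of carbon dioxide from a dioxazolone to an isocyanate (the Lossen type).

Read the drawing atom by atom. The five-membered ring runs C5, N3, O8, C1, O4 and back to C5, and C1 also carries a carbonyl oxygen. C5 is joined to the thiophene ring through C2. C2-N3 forms, while C2-C5, N3-O8 and C1-O4 break. In the products, C2 is bonded to N3, N3 to C5 and C5 to O4, and C1 departs with O8 as carbon dioxide.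

The forecaster reasoned that the nitrogen-oxygen bond would have to stretch a good deal before the thienyl group could bond to nitrogen. It thought that the ring bond C1-O4 would open in concert. The forecaster judged the thiophene ring a good migrating group, and it reasoned that this should ease the barrier. It argued that the propanoyl group should slow the migration slightly. The forecaster guessed a figure for the barrier from these pulls. The forecaster pictured the thienyl group bridging C5 and N3 at the transition state. It expected C1-O4 to be stretched past a normal single bond and short of severed, and it expected the new C2-N3 bond to be still long. It concluded that bonds at different stages of change would place the transition state near the middle of the path.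

Now to the calculation: the level is ωB97M-V/def2-TZVP//B3LYP-D3(BJ)/def2-SVP in the gas phase, the energies are given in free energy (harmonic, 1 atm) and a barrier is counted from the minimum at the reactant end of the path, unless something else is named. The first question is the height of the climb. On the geometries optimised at B3LYP-D3(BJ)/def2-SVP, the saddle point's and those of the minima on both sides, the barrier in free energy (harmonic, 1 atm) above the minimum at the reactant end of the path in the gas phase comes to 36.8 kcal/mol at B3LYP-D3(BJ)/def2-SVP, 41.6 kcal/mol at M06-2X/6-311+G(d,p), 44.5 kcal/mol at M06-2X/def2-TZVP, 44.3 kcal/mol at PBE0-D3(BJ)/def2-SVP and 39.8 kcal/mol at ωB97M-V/def2-TZVP. The blind forecast of 33.0 kcal/mol for the barrier in free energy (harmonic, 1 atm) above the minimum at the reactant end of the path at ωB97M-V/def2-TZVP//B3LYP-D3(BJ)/def2-SVP in the gas phase proved 6.8 kcal/mol too low.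

The step as a whole comes with a -46.9 kcal/mol reaction energy in free energy (harmonic, 1 atm) between the minima at the two ends of the path at ωB97M-V/def2-TZVP//B3LYP-D3(BJ)/def2-SVP in the gas phase. A continuum medium is the next thing to try: the barrier, counted from the reactant at its lowest located minimum, moves by 0.9 kcal/mol on the way from the gas phase into the SMD (solvation model based on density) continuum model of acetonitrile, at B3LYP-D3(BJ)/def2-SVP, in electronic energy: the two values count as about the same. For a second continuum, the barrier, counted from the reactant at its lowest located minimum, moves by 0.2 kcal/mol on the way from the gas phase into the SMD (solvation model based on density) continuum model of toluene, at B3LYP-D3(BJ)/def2-SVP, in electronic energy: the two values count as about the same.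

Now the saddle point itself. The calculation locates a single imaginary frequency of 395i cm-1, and the path runs in one stage.

Take the new bond to nitrogen: the optimised structures have a C2-N3 distance of 1.36 Å at the product end of the path and a C2-N3 distance of 2.13 Å at the transition state. The forecast of 2.05 Å for C2-N3 proved 0.08 Å too short, which counts as a hit.

For the ring bond at O4, compare a C1-O4 distance of 1.39 Å at the reactant end of the path with a C1-O4 distance of 2.13 Å at the transition state. The forecast of 1.85 Å for C1-O4 proved 0.28 Å too short.

The nitrogen-oxygen bond shows an N3-O8 distance of 1.41 Å at the reactant end of the path against an N3-O8 distance of 1.92 Å at the transition state. The bond from the thiophene ring into the five-membered ring shows a C2-C5 distance of 1.44 Å at the reactant end of the path against a C2-C5 distance of 1.50 Å at the transition state.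

How far has each bond come? A measure is needed for that: charges are IAO charges and bond orders are Wiberg bond orders in the IAO basis, at B3LYP-D3(BJ)/def2-SVP. The forming bond stands at C2-N3 with a bond order of 0.18 at the transition state. Among the breaking bonds, the bond order of C2-C5 at the transition state, 0.90, is larger than that of N3-O8, 0.36, and the bond order of N3-O8 at the transition state, 0.36, is larger than that of C1-O4, 0.20.

On the ring oxygens, the calculation has O4 with a charge of -0.30 e at the reactant end of the path and O4 with a charge of -0.47 e at the transition state. The other ring oxygen carries O8 with a charge of -0.21 e at the reactant end of the path and O8 with a charge of -0.30 e at the transition state.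

The motion over the saddle can be split up too: of the stretching of the four forming and breaking bonds in the imaginary mode, N3-O8 makes up 43%, and of the stretching of the four forming and breaking bonds in the imaginary mode, C1-O4 makes up 37%.

Then the progress of each bond. C2-N3 has made 15% of its change in bond order at the transition state, and C2-C5 has made 19% of its change in bond order. N3-O8 has made 64% of its change in bond order, and C1-O4 has made 80% of its change in bond order. The four forming and breaking bonds have made 44% of their change in bond order on average.

Turning to the look of the saddle point as a whole, the blind forecast that the transition state would be central holds: this is a central transition state.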